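Let us start by drawing the two molecules on the board: `C[N-:2][N+:4]#[C:7]C(F)(F)F` and `CC(=O)N(C)[C:8](C)=[CH2:1]`. In the first we see a chain of three atoms, N2, N4 and C7. N2 carries a methyl group and a formal negative charge, N4 carries a formal positive charge, and C7 carries the trifluoromethyl group. In the second we see a double bond between C1 and C8. C1 is a bare methylene end. C8 bears a methyl group and a nitrogen, and that nitrogen has a methyl group and an acetyl group of its own.

The two ends of the chain, N2 and C7, must each bond to one end of the double bond, so a ring of five atoms closes. That can happen in two ways, and we write both down. One way is `C[N-:2][N+:4]#[C:7]C(F)(F)F.CC(=O)N(C)[C:8](C)=[CH2:1]>>CC(=O)N(C)[C@@:8]1(C)[N:2](C)[N:4]=[C:7](C(F)(F)F)[CH2:1]1`. Here the new bonds are C7-C1 and N2-C8, and the carbon with the methyl and acetamide groups ends up bonded to N2. The other way is `C[N-:2][N+:4]#[C:7]C(F)(F)F.CC(=O)N(C)[C:8](C)=[CH2:1]>>CC(=O)N(C)[C@:8]1(C)[C:7](C(F)(F)F)=[N:4][N:2](C)[CH2:1]1`. Here the new bonds are C7-C8 and N2-C1, and that same carbon ends up bonded to C7. In both, C1-C8 drops to a single bond, and N4-C7 drops from a triple to a double bond. We call these the substituted carbon at nitrogen path and the substituted carbon at carbon path.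

What should we look for before any number? The forecaster reasoned that the trifluoromethyl group would concentrate electrophilic character at C7. The forecaster reasoned that the lone pair on the acetamide nitrogen would push electron density onto C1, and it thought that C1 would be the nucleophilic end of the alkene. The forecaster expected the best overlap between C1 and C7. The forecaster argued that the other path would invert this matching, with the methylene attacking the less electrophilic N2. The forecaster thought that C8 would meet the trifluoromethyl group on approaching C7, whereas at N2 it would meet only a small methyl group. The forecaster expected that the substituted carbon at nitrogen path would have the lower barrier. The forecaster judged that the two effects would reinforce each other, and it guessed a definite size for the gap.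

What follows is electronic energy at ωB97M-V/def2-TZVP on geometries from B3LYP-D3(BJ)/def2-SVP in the gas phase, with each barrier counted from the separated molecules, wherever nothing else is named. The blind forecast that the substituted carbon at nitrogen path would have the lower barrier holds: the barrier in electronic energy above the separated molecules at ωB97M-V/def2-TZVP//B3LYP-D3(BJ)/def2-SVP in the gas phase on the substituted carbon at nitrogen path, 4.9 kcal/mol, is lower than that on the substituted carbon at carbon path, 10.7 kcal/mol. On the size of the gap, the blind forecast of 4.0 kcal/mol for the gap by which the substituted carbon at nitrogen path would lie below the other, both barriers taken in electronic energy above the separated molecules at ωB97M-V/def2-TZVP//B3LYP-D3(BJ)/def2-SVP in the gas phase, came out 1.8 kcal/mol too small, which counts as a hit.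

Now we walk each path as far as its saddle point and look at the atoms that are joining. The bond orders are of Wiberg's kind, in the IAO basis, at B3LYP-D3(BJ)/def2-SVP. Take the substituted carbon at nitrogen path, where the optimised structure has 2.27 Å for C7-C1 and 2.70 Å for N2-C8 at the transition state of the substituted carbon at nitrogen path. C7-C1 has made 26% of its change in bond order, and N2-C8 has made 11% of its change in bond order.

We turn to the substituted carbon at carbon path, where the reacting atoms form a ring of five atoms at the transition state. The calculation finds 2.36 Å for C7-C8 and 2.32 Å for N2-C1 at the transition state of the substituted carbon at carbon path. C7-C8 has made 25% of its change in bond order, and N2-C1 has made 26% of its change in bond order. N2-C1 and C7-C8 are about equally far along at the transition state of the substituted carbon at carbon path. As for where the saddle point sits along each route, the transition state is early in both paths.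

Back to the fork we drew at the start. The substituted carbon at nitrogen path is favoured over the substituted carbon at carbon path, of the paths computed. Putting a figure on it, the barrier in electronic energy above the separated molecules at ωB97M-V/def2-TZVP//B3LYP-D3(BJ)/def2-SVP in the gas phase of the substituted carbon at nitrogen path lies 5.8 kcal/mol below that of the substituted carbon at carbon path.

Two things remain on the board, and the products are next: `CC(=O)N(C)[C@]1(C)CC(C(F)(F)F)=NN1C` and `CC(=O)N(C)[C@@]1(C)CN(C)N=C1C(F)(F)F`. Each holds the new ring of five atoms. The reaction energy in electronic energy between the separate, relaxed molecules of the two sides at ωB97M-V/def2-TZVP//B3LYP-D3(BJ)/def2-SVP in the gas phase on the substituted carbon at nitrogen path, -72.8 kcal/mol, is lower than that on the substituted carbon at carbon path, -69.7 kcal/mol.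

Last, we return to the two saddle points with the method that supplied the geometries: the barrier in electronic energy above the separated molecules at B3LYP-D3(BJ)/def2-SVP in the gas phase on the substituted carbon at carbon path, 5.9 kcal/mol, is higher than that on the substituted carbon at nitrogen path, -1.1 kcal/mol.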